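`CC[C:4](C)=[N+:5]=[N-:2].C[C:7]#[CH:1]>>CC[C@@:4]1(C)[N:5]=[N:2][CH:1]=[C:7]1C`

`CC[C:4](C)=[N+:5]=[N-:2].CO[C:7]#[CH:1]>>CC[C@:4]1(C)[N:5]=[N:2][CH:1]=[C:7]1OC`

The pair shown is made of two reactions of a single class: from left to right as drawn, a 1,3-dipolar cycloaddition of a diazo compound to an alkyne each time.

Both the methyl member and the methoxy member have the same diazo compound on the left-hand side: C4 carries an ethyl group and a methyl group and is joined to N5, with N2 at the end of the chain. N5 bears a positive formal charge and N2 a negative one. The second molecule on the left-hand side is an alkyne with the triple bond C7-C1, and C1 carries a hydrogen atom. The right-hand side of each reaction is one neutral molecule, a five-membered ring of C4, N5, N2, C1 and C7. Two bonds stand there that the left-hand side lacks: C4-C7 and N2-C1. No bond between the labelled atoms is gone. C4-N5 drops to a single bond, C7-C1 drops to a double bond, and the formal charges on N5 and N2 are gone. The changed group is the one on C7: a methyl group in the methyl member, and in the methoxy member a methoxy group bonded through its oxygen. On the left-hand side this group sits directly on an atom whose bonds change, the alkyne carbon C7. On the right-hand side its carbon C7 is a ring atom, bonded to C4 and doubly bonded to C1.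

Reaction energies are ranked with their signs, the more negative being the lower, and not ranked at 1.0 kcal/mol or less apart; structures are not part of the comparison: reactants and products are the gas-phase ones in both media; both reaction energies are defined alike: the difference between the separate, relaxed molecules of the two sides, with the left-hand side subtracted; the four reaction energies are electronic energies, computed at B3LYP-D3(BJ)/def2-SVP.

Taken in the gas phase, the reaction energy is -56.5 kcal/mol in the methyl member's case and -67.6 kcal/mol in the methoxy member's: the methoxy member is lower in reaction energy by 11.1 kcal/mol.

The reaction energies in a conductor-like polarizable continuum model of acetonitrile are -57.6 kcal/mol (the methyl member) and -68.9 kcal/mol (the methoxy member); the two differ by 11.3 kcal/mol, with the methoxy member the lower.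

Run the methoxy member's reaction forwards and the methyl member's backwards, on paper: the energy of that exchange is the methoxy member's reaction energy less the methyl member's.

From the gas phase to the conductor-like model of acetonitrile, -1.1 kcal/mol is the shift of the methyl member's reaction energy and -1.3 kcal/mol that of the methoxy member's: the difference goes from -11.1 kcal/mol to -11.3 kcal/mol, a change of 0.2 kcal/mol.

For this class the count runs over 329 pairs, which draw on 315 reactions: the median sizes are 1.0 kcal/mol for the shift of a reaction energy and 0.6 kcal/mol for the change of a difference; in eight pairs out of ten the change stays at 1.6 kcal/mol or less; of 261 pairs with a lower member in the gas phase, that member is still the lower in the conductor-like model of acetonitrile in 227, the other one in none, and the call is too close in 34; this pair is part of that count.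

On a further pair from this class, the difference in the conductor-like model of acetonitrile can be put equal to the one in the gas phase, a rule that is off by 1.6 kcal/mol or less eight times out of ten; the ranking is kept in 227 of 261 ranked pairs; for a single reaction energy the median shift is 1.0 kcal/mol, above the difference's 0.6 kcal/mol yet under two times that; agreement between the two settings is counted; the accuracy of the continuum model is a separate matter.

In this pair the difference changes by 0.2 kcal/mol, within the rule's 1.6 kcal/mol; the methoxy member stays the lower member, in the gas phase and in the conductor-like model of acetonitrile.

How often such an estimate holds was counted on some computed cases of the class; for further cases it may hold less often.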